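How much of the ring-closing bond actually exists by the time this open chain reaches its saddle point? The step as drawn is `CO[C:6](=[CH2:2])[CH-:5][N+:8]#[C:4]c1ccc(C#N)cc1>>CO[C:6]1=[CH:5][N:8]=[C:4](c2ccc(C#N)cc2)[CH2:2]1`. The step drawn here, read from left to right, is a 1,5-electrocyclisation of a C-vinyl nitrile ylide.

I start by reading the left-hand side as I would any substrate. The five atoms C2, C6, C5, N8 and C4 form an open chain. C2 is a methylene end, double-bonded to C6, and C6 carries the methoxy group. C5 carries one hydrogen and the formal negative charge. N8 carries the formal positive charge and is drawn with a triple bond to C4. C4 bears a phenyl ring with a cyano group in the para position.

Now the right-hand side. The product holds a five-membered ring. C4-C2 forms, and that is the one new bond in the drawing. C6-C2 drops to a single bond, C5-C6 rises to a double bond, and C4-N8 is drawn triple on the left and double on the right.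

That leaves me with three questions. How close are the two chain ends at the saddle point? How far have the bonds along the chain moved by then? Does charge shift between the two carbons that have to meet?

Bond orders are Wiberg bond orders in the IAO basis and charges are IAO charges, at B3LYP-D3(BJ)/def2-SVP. The saddle point has a single imaginary frequency of 351i cm-1, and the path has a single stage. Its geometry has C4-C2 measuring 2.45 Å at the transition state, set beside C4-C2 measuring 1.51 Å at the product end of the path. The new bond there shows a bond order of 0.29 for C4-C2 at the transition state, and C4-C2 has made 24% of its change in bond order. The saddle point is early.

Along the chain, the carbon framework shows a bond order of 1.23 for C5-C6 at the transition state and a bond order of 1.50 for C6-C2. The two bonds to N8 show a bond order of 1.84 for C4-N8 and a bond order of 1.44 for C5-N8.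

Next, the charges on the two chain ends. C4 carries a charge of -0.03 e on C4 at the reactant end of the path and a charge of 0.04 e on C4 at the transition state. C2 carries a charge of -0.41 e on C2 at the reactant end of the path and a charge of -0.42 e on C2 at the transition state.

What I want to know as a synthetic chemist comes next: how high is the climb, and where does the step end? The level is ωB97M-V/def2-TZVP//B3LYP-D3(BJ)/def2-SVP in the gas phase, the energies are given in electronic energy and a barrier is counted from the reactant at its lowest located minimum, unless something else is named. The ring closure costs a barrier of 10.8 kcal/mol above the reactant at its lowest located minimum, in electronic energy at ωB97M-V/def2-TZVP//B3LYP-D3(BJ)/def2-SVP in the gas phase. The step ends with a -50.4 kcal/mol reaction energy between the reactant and the product, each at its lowest located minimum, in electronic energy at ωB97M-V/def2-TZVP//B3LYP-D3(BJ)/def2-SVP in the gas phase.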